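Exam question: for the step `C/[C:7]([CH3:5])=[C:1](\c1ccc(F)cc1)[CH:4]=[O:3]>>C[C:7](=[CH2:5])/[C:1](c1ccc(F)cc1)=[CH:4]\[OH:3]`, how high is the barrier, and how far does that number differ from level to level on one set of structures?

The bond H5-O3 has to be made and the bond H5-C5 has to be broken. H5 starts on C5, a methyl carbon attached to C7, and it ends on O3, the oxygen attached to C4. Between these two atoms lies a chain of drawn bonds, and each of them changes as well. C5-C7 rises to a double bond and C7-C1 drops to a single bond. C1-C4 rises to a double bond and C4-O3 drops to a single bond. The fluorophenyl ring stays on C1 throughout. As drawn, from left to right, this step is a [1,5] sigmatropic shift of hydrogen from a methyl group, cis to the carbonyl group, to the oxygen of an enone or enal, giving a dienol.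

The saddle point and the minima on both sides were optimised at B3LYP-D3(BJ)/def2-SVP, and each other level in this answer is a single point on those structures. Three questions remain open. How high is the saddle point above the reactant at the level of the geometry? What does each other level give? By how much does each of those numbers differ from the first one?

What follows is electronic energy at B3LYP-D3(BJ)/def2-SVP in the gas phase, with each barrier counted from the reactant at its lowest located minimum, wherever nothing else is named. For the level of the geometry, the calculation gives a barrier of 25.6 kcal/mol above the reactant at its lowest located minimum, in electronic energy at B3LYP-D3(BJ)/def2-SVP in the gas phase. Changing the basis set alone brings a barrier of 26.8 kcal/mol above the reactant at its lowest located minimum, in electronic energy at B3LYP-D3(BJ)/def2-TZVP//B3LYP-D3(BJ)/def2-SVP in the gas phase. A second functional, on the first basis set, yields a barrier of 24.0 kcal/mol above the reactant at its lowest located minimum, in electronic energy at PBE0-D3(BJ)/def2-SVP//B3LYP-D3(BJ)/def2-SVP in the gas phase. The same functional on the second basis set yields a barrier of 24.5 kcal/mol above the reactant at its lowest located minimum, in electronic energy at PBE0-D3(BJ)/def2-TZVP//B3LYP-D3(BJ)/def2-SVP in the gas phase. A third functional completes the series, with a barrier of 27.9 kcal/mol above the reactant at its lowest located minimum, in electronic energy at ωB97X-D/def2-SVP//B3LYP-D3(BJ)/def2-SVP in the gas phase on the first basis set. On the second basis set it yields a barrier of 28.9 kcal/mol above the reactant at its lowest located minimum, in electronic energy at ωB97X-D/def2-TZVP//B3LYP-D3(BJ)/def2-SVP in the gas phase.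

Now the other end of the path, the product `C=C(C)/C(=C\O)c1ccc(F)cc1`. The level of the geometry places it at a reaction energy of 8.3 kcal/mol between the reactant and the product, each at its lowest located minimum, in electronic energy at B3LYP-D3(BJ)/def2-SVP in the gas phase. The single points, in the same order, begin with a reaction energy of 7.3 kcal/mol between the reactant and the product, each at its lowest located minimum, in electronic energy at B3LYP-D3(BJ)/def2-TZVP//B3LYP-D3(BJ)/def2-SVP in the gas phase. Next stands a reaction energy of 7.6 kcal/mol between the reactant and the product, each at its lowest located minimum, in electronic energy at PBE0-D3(BJ)/def2-SVP//B3LYP-D3(BJ)/def2-SVP in the gas phase, and beside it a reaction energy of 6.5 kcal/mol between the reactant and the product, each at its lowest located minimum, in electronic energy at PBE0-D3(BJ)/def2-TZVP//B3LYP-D3(BJ)/def2-SVP in the gas phase. The third functional gives a reaction energy of 8.5 kcal/mol between the reactant and the product, each at its lowest located minimum, in electronic energy at ωB97X-D/def2-SVP//B3LYP-D3(BJ)/def2-SVP in the gas phase, and then a reaction energy of 7.7 kcal/mol between the reactant and the product, each at its lowest located minimum, in electronic energy at ωB97X-D/def2-TZVP//B3LYP-D3(BJ)/def2-SVP in the gas phase.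

The third question concerns the saddle point again, and the same order of levels serves for the answer. For the second basis set on the original functional, with B3LYP-D3(BJ)/def2-SVP as the reference, B3LYP-D3(BJ)/def2-TZVP//B3LYP-D3(BJ)/def2-SVP gives a barrier, counted from the reactant at its lowest located minimum, that is 1.2 kcal/mol higher, in electronic energy in the gas phase. Turning to the second functional, with B3LYP-D3(BJ)/def2-SVP as the reference, PBE0-D3(BJ)/def2-SVP//B3LYP-D3(BJ)/def2-SVP gives a barrier, counted from the reactant at its lowest located minimum, that is 1.6 kcal/mol lower, in electronic energy in the gas phase. On its second basis set, with B3LYP-D3(BJ)/def2-SVP as the reference, PBE0-D3(BJ)/def2-TZVP//B3LYP-D3(BJ)/def2-SVP gives a barrier, counted from the reactant at its lowest located minimum, that is 1.1 kcal/mol lower, in electronic energy in the gas phase. For the third functional, with B3LYP-D3(BJ)/def2-SVP as the reference, ωB97X-D/def2-SVP//B3LYP-D3(BJ)/def2-SVP gives a barrier, counted from the reactant at its lowest located minimum, that is 2.3 kcal/mol higher, in electronic energy in the gas phase. On its second basis set, with B3LYP-D3(BJ)/def2-SVP as the reference, ωB97X-D/def2-TZVP//B3LYP-D3(BJ)/def2-SVP gives a barrier, counted from the reactant at its lowest located minimum, that is 3.3 kcal/mol higher, in electronic energy in the gas phase.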